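I start with the drawing. Each reactant is a six-membered ring holding two adjacent nitrogens. Here are the two: `[CH:3]1=[CH:1][C@H:6](c2ccoc2)[N:4]=[N:9][CH2:2]1` and `[CH:3]1=[CH:1][C@H:6](c2ccccn2)[N:4]=[N:9][CH2:2]1`. The ring runs C6, C1, C3, C2, N9, N4 and closes back onto C6. C1 and C3 share the carbon double bond, N9 and N4 share the nitrogen double bond, and C2 carries only hydrogens. The group on C6 is what varies: a 3-furyl ring in one member, a 2-pyridyl ring in the other.

Now the bonds. C6-N4 breaks. C2-N9 breaks. C6-C1 rises to a double bond, C3-C2 rises to a double bond and N9-N4 rises to a triple bond, while C1-C3 drops to a single bond. N9 and N4 leave as dinitrogen. I settle this much: the varied group sits directly on an atom that loses a bond.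

What would that do to the barrier? The forecaster reasoned that conjugation of C6 with a ring should lower the barrier. It expected the 2-pyridyl group to conjugate well with the developing double bond. The forecaster judged that the 3-furyl group would conjugate more weakly through its beta position. The forecaster concluded that the 2-pyridyl member would have the lower barrier. It also guessed the size of that gap.

Unless something else is named, an energy here is an electronic energy at ωB97M-V/def2-TZVP on geometries from B3LYP-D3(BJ)/def2-SVP in the gas phase, and a barrier is counted from the reactant at its lowest located minimum. The blind forecast that the 2-pyridyl member would have the lower barrier does not hold: the barrier in electronic energy above the reactant at its lowest located minimum at ωB97M-V/def2-TZVP//B3LYP-D3(BJ)/def2-SVP in the gas phase for the 3-furyl member, 9.3 kcal/mol, is lower than that for the 2-pyridyl member, 10.5 kcal/mol. As for the gap, the blind forecast of 1.5 kcal/mol for the gap by which the 2-pyridyl member would lie below the other, both barriers taken in electronic energy above the reactant at its lowest located minimum at ωB97M-V/def2-TZVP//B3LYP-D3(BJ)/def2-SVP in the gas phase, came out 2.7 kcal/mol too large. Set side by side, the barrier in electronic energy above the reactant at its lowest located minimum at ωB97M-V/def2-TZVP//B3LYP-D3(BJ)/def2-SVP in the gas phase of the 2-pyridyl member lies 1.2 kcal/mol above that of the 3-furyl member.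

Next I look inside the two transition states. The charges are IAO charges and the bond orders are of Wiberg's kind, in the IAO basis, at B3LYP-D3(BJ)/def2-SVP. The varied group stands on C6. I ask about C6-N4 next, then C2-N9, then the charges on C6, C2, N9 and N4. The two members are about the same in the share of its change in bond order that C6-N4 has made, the share of its change in bond order that C2-N9 has made, the charge on C6, the charge on C2, the charge on N9 and the charge on N4, all at the transition state. Where on the path do they stand? The transition state is early in both members.

The step ends at the dienes `C=C/C=C/c1ccoc1` and `C=C/C=C/c1ccccn1`, each beside dinitrogen. The reaction energy in electronic energy between the separate, relaxed molecules of the two sides at ωB97M-V/def2-TZVP//B3LYP-D3(BJ)/def2-SVP in the gas phase for the 3-furyl member, -42.2 kcal/mol, is lower than that for the 2-pyridyl member, -40.1 kcal/mol.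

A final look at the two barriers: the barrier in electronic energy above the reactant at its lowest located minimum at B3LYP-D3(BJ)/def2-SVP in the gas phase for the 3-furyl member, 5.8 kcal/mol, and that for the 2-pyridyl member, 6.4 kcal/mol, are about the same.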